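Start with me at the reactant end of the path, where the two molecules stand as drawn and every bond is still the bond of the drawing: `COC[C:9]#[N+:7][N-:2]C.COC(=O)[C:4]#[N:3]>>COC[c:9]1[n:7][n:2](C)[c:4](C(=O)OC)[n:3]1`. Take the left-hand molecule on its own, `COC[C:9]#[N+:7][N-:2]C`. You can walk along it atom by atom. C9 carries a methylene group, and that methylene group carries a methoxy group. C9 is triply bonded to N7, N7 holds the formal plus charge, and N7 is joined to N2, which holds the formal minus charge and a methyl group. Now take the other molecule, `COC(=O)[C:4]#[N:3]`. C4 carries the ester group and is triply bonded to N3, and that triple bond is the cyano group.

Next read the right-hand side of the arrow, `COC[c:9]1[n:7][n:2](C)[c:4](C(=O)OC)[n:3]1`. There you find C9 bonded to N3 and N2 bonded to C4, so two bonds form, C9-N3 and N2-C4. Follow the labels round and you pass C9, N7, N2, C4 and N3 and come back to C9. The ring of the product has five atoms. The methyl group stays on N2, the ester group stays on C4, and the methylene group with its methoxy group stays on C9. Look also at C9-N7 and N3-C4: each is a triple bond on the left of the arrow and a ring bond on the right.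

The step drawn here, read from left to right, is a 1,3-dipolar cycloaddition of a nitrile imine to a cyano group.

Two conventions come next, and you need them for all that follows. Here the level is B3LYP-D3(BJ)/def2-SVP in the gas phase, energies are told in electronic energy and a barrier is measured from the complex of the two partners, save where something else is named. The bond orders are of Wiberg's kind, in the IAO basis and the charges are IAO charges.

Now walk along the path, and keep your eye on the atom pairs of the new bonds, C9 with N3 and N2 with C4. 24% into the stretch of the path in which the bonds change, the electronic energy at B3LYP-D3(BJ)/def2-SVP in the gas phase stands at 8.3 kcal/mol above the complex of the two partners; C9-N3 is 2.24 Å long (bond order 0.19), N2-C4 is 2.30 Å long (0.17).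

Where does the transition state lie? The transition state comes at 31% of the stretch of the path in which the bonds change.

How high does the path stand there? The calculation gives a barrier of 8.6 kcal/mol in electronic energy above the complex of the two partners at B3LYP-D3(BJ)/def2-SVP in the gas phase. Right beside it stands a barrier of 9.6 kcal/mol in electronic energy above the complex of the two partners at ωB97M-V/def2-TZVP//B3LYP-D3(BJ)/def2-SVP in the gas phase.

How far have the bond changes come at that transition state? Judged by how far the bond changes have come at the transition state, 18% on average (under 40% early, over 60% late), the transition state is early; the per cent of the stretch says where it lies on the way, which is another measure. The path has a single stage.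

Go on along the path and return to C9-N3 and N2-C4. 75% into the stretch of the path in which the bonds change, the electronic energy at B3LYP-D3(BJ)/def2-SVP in the gas phase stands at 26.7 kcal/mol below the complex of the two partners; C9-N3 is 1.61 Å long (bond order 0.96), N2-C4 is 1.72 Å long (0.85). At 75% of that stretch the path is not yet at its end: the energy there lies 55.5 kcal/mol above the minimum at the product end of the path. The step carries a -82.2 kcal/mol reaction energy in electronic energy between the minima at the two ends of the path at B3LYP-D3(BJ)/def2-SVP in the gas phase.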